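Student: Here is the step: `C[C:2]([CH3:4])=[CH:7][N-:3][N+:6]#[C:9]c1cccc(Cl)c1>>C[C:2](=[CH2:4])/[CH:7]=[N:3]\[N:6]=[CH:9]\c1cccc(Cl)c1`. When someone quotes "the barrier" for it, which number do they mean?

Tutor: Start with the bonds. One bond has to form, H4-C9, and one has to break, H4-C4. Now read the left side atom by atom. H4 sits on C4, a methyl carbon attached to C2. C2 is double-bonded to C7, C7 carries N3, and N3 is joined to N6. N3 bears the negative formal charge and N6 the positive one. N6 is triple-bonded to C9, which carries the chlorophenyl ring. On the right side, the former H4 sits on C9 and no formal charge remains. The drawing rearranges around that move: C4-C2 rises to a double bond, C2-C7 drops to a single bond, and C7-N3 rises to a double bond. N6-C9, triple on the left, is drawn double on the right. C4 is now a methylene end.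

As drawn, from left to right, this step is a [1,6] shift of hydrogen from a methyl group, cis to the dipole on the far carbon of the vinyl group, to the nitrile carbon of an N-vinyl nitrile imine, giving an azine.

This shift is one of two rival steps of this nitrile imine, and this calculation does not show it to beat the other, ring closure to a 4H-pyrazole.

That leaves three questions. How high is the saddle point between these two ends? Does its height stay one number when the same structures are taken to other levels? And where does the step lead in energy?

A height needs its terms stated: unless something else is named, barriers are counted from the reactant at its lowest located minimum and given in electronic energy, in the gas phase, at ωB97M-V/def2-TZVP//B3LYP-D3(BJ)/def2-SVP. In those terms, this shift has a barrier of 25.4 kcal/mol above the reactant at its lowest located minimum, in electronic energy at ωB97M-V/def2-TZVP//B3LYP-D3(BJ)/def2-SVP in the gas phase.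

That is one correct answer to your question, and the same saddle point carries others. Keep the geometries fixed and change only the level used for the energy. One set of structures, the saddle point and the minima on both sides as optimised at B3LYP-D3(BJ)/def2-SVP, gives a barrier in electronic energy above the reactant at its lowest located minimum in the gas phase of 25.0 kcal/mol at B3LYP-D3(BJ)/def2-SVP, 26.8 kcal/mol at B3LYP/6-31G(d), 26.8 kcal/mol at M06-2X/6-31G(d), 25.8 kcal/mol at ωB97X-D/def2-TZVP and 25.4 kcal/mol at ωB97M-V/def2-TZVP.

Each value can also be set against the level on which the geometries were optimised. For the first comparison, going from B3LYP-D3(BJ)/def2-SVP to B3LYP/6-31G(d)//B3LYP-D3(BJ)/def2-SVP, in electronic energy in the gas phase, raises the barrier, counted from the reactant at its lowest located minimum, by 1.8 kcal/mol. For the second, going from B3LYP-D3(BJ)/def2-SVP to M06-2X/6-31G(d)//B3LYP-D3(BJ)/def2-SVP, in electronic energy in the gas phase, raises the barrier, counted from the reactant at its lowest located minimum, by 1.8 kcal/mol. For the third, going from B3LYP-D3(BJ)/def2-SVP to ωB97X-D/def2-TZVP//B3LYP-D3(BJ)/def2-SVP, in electronic energy in the gas phase, moves the barrier, counted from the reactant at its lowest located minimum, by 0.8 kcal/mol: the two values count as about the same.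

So a barrier for this step is quoted properly only with its level attached. Now to where the step leads.

The optimised structures yield a reaction energy that comes to -23.8 kcal/mol between the minima at the two ends of the path, in electronic energy at B3LYP-D3(BJ)/def2-SVP in the gas phase.

The step ends with a reaction energy that comes to -30.5 kcal/mol between the minima at the two ends of the path, in electronic energy at ωB97M-V/def2-TZVP//B3LYP-D3(BJ)/def2-SVP in the gas phase.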